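On seeing the structures, the forecaster thought of a shift of the cyano group from nitrogen to the neighbouring carbon. The forecaster reasoned that the negatively charged carbon would act as a nucleophile toward the cyano carbon. It reasoned that the nitrogen could give up the cyano group while taking on a double bond to the attacking carbon. The forecaster pictured a three-membered arrangement in which the cyano carbon bridges the two atoms. The neutral product was expected to be the better-off side of the reaction, so the transition state should look like the reactant. The forecaster inferred that the breaking bond would be only moderately stretched, and that the new bond would still be long. The forecaster argued that the small ring and the reluctance of a linear nitrile to bend should cost energy, but it thought that the nucleophilic carbon and the driving force would keep the barrier moderate.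

The drawn structures allow the following to be read directly. The reactant is `C[N:9]([C:6]#N)[C-:7]=[NH2+:5]`. In it N9 carries a methyl group, the cyano carbon C6 and the formally negative C7, and C7 is drawn with a double bond to the formally positive N5. The product is `C/[N:9]=[C:7](/[C:6]#N)[NH2:5]`. There C6 is bonded to C7, N5 is a neutral amino nitrogen, and N9 keeps its methyl group. Between the two pictures C7-C6 forms and N9-C6 breaks. The reacting atoms C6, C7 and N9 make a ring of three atoms at the saddle point.

The RGD1 data set reports no path followed from this saddle point at a DFT level; it assigned the saddle point to this reaction with a trained classifier. The saddle point and the energies are the set's: electronic energies at B3LYP-D3/TZVP in the gas phase, each side as the set optimised it. Ours, at B3LYP-D3(BJ)/def2-SVP on the set's geometries, are the bond orders (Wiberg, IAO basis) and the IAO charges.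

The geometry of the three-membered ring comes next. The calculation gives lengths of 1.56 Å for C7-C6 and 1.53 Å for N9-C6 at the transition state. For the same two bonds it gives a C7-C6 bond order of 0.73 and an N9-C6 bond order of 0.71. On how much of its change each has made: C7-C6 stands at 70% of its change in bond order, and N9-C6 stands at 38% of its change in bond order. On the pair as a whole: the two forming and breaking bonds have made 54% of their change in bond order on average. The two bonds from C7 to nitrogen are described by a C7-N5 bond order of 1.35 and a C7-N9 bond order of 1.35.

The energies can now be set beside this geometry. The calculation gives a barrier of 44.5 kcal/mol above the reactant. For the step as a whole it gives a -25.7 kcal/mol reaction energy. For the back reaction it gives a reverse barrier above the product that comes to 70.2 kcal/mol.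

The verdicts are taken item by item. On the forming bond: the blind forecast of 1.98 Å for C7-C6 at the transition state is 0.42 Å longer than the calculated value. On the breaking bond: the forecast of 1.60 Å for N9-C6 is 0.07 Å longer than the calculated value and counts as a hit. On the position of the saddle point: the blind forecast that the transition state would be early does not hold: the transition state is central. On the height of the barrier: the blind forecast of 21.0 kcal/mol for the barrier lies 23.5 kcal/mol under the calculated value.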